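Student: When somebody quotes the barrier for this cycloaddition, which number do they mean?

Let us begin with the two molecules as drawn. The first partner is `C/[CH:5]=[N+:6](/C)[O-:8]`. Its carbon C5 carries a methyl group and a hydrogen, N6 carries a methyl group and a formal positive charge, and O8 carries a formal negative charge. The other partner is `C1[CH:9]=[CH:3]1`, a three-membered ring in which C9 and C3 share the double bond and are bridged by a methylene group. In the product `C[C@H:5]1[N:6](C)[O:8][C@H:3]2C[C@@H:9]12` C5-C9 forms and O8-C3 forms. C5-N6 drops to a single bond, and C9-C3 drops to a single bond as well. At the saddle point the reacting atoms make a ring of five atoms, and the approach is exo.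

From the structures alone, the forecaster reasoned that the two methyl groups would leave the barrier near that of a plain partner of this type. It reasoned that the small ring should decide the matter. The forecaster thought that opening its double bond would release stored ring energy, so that the reaction should be far more exothermic than with an ordinary alkene. It also expected the orbitals of that bent double bond to bring the barrier to the low end of the range.

Before any energy, the convention: the level is ωB97M-V/def2-TZVP//B3LYP-D3(BJ)/def2-SVP in the gas phase and the energies are given in electronic energy, unless something else is named; a barrier is counted from the separated molecules. With that settled, the climb to the saddle point is a barrier in electronic energy above the separated molecules at ωB97M-V/def2-TZVP//B3LYP-D3(BJ)/def2-SVP in the gas phase that comes to 9.5 kcal/mol. On the height of the barrier, the blind forecast of 8.0 kcal/mol for the barrier in electronic energy above the separated molecules at ωB97M-V/def2-TZVP//B3LYP-D3(BJ)/def2-SVP in the gas phase came out 1.5 kcal/mol too low, which counts as a hit. For the whole step the calculation gives a reaction energy of -56.6 kcal/mol in electronic energy between the separate, relaxed molecules of the two sides at ωB97M-V/def2-TZVP//B3LYP-D3(BJ)/def2-SVP in the gas phase. The blind forecast of -45.0 kcal/mol for the reaction energy in electronic energy between the separate, relaxed molecules of the two sides at ωB97M-V/def2-TZVP//B3LYP-D3(BJ)/def2-SVP in the gas phase came out 11.6 kcal/mol too high.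

Now the starting point of the count. The two partners can meet in a complex on the way, and from there the same saddle point shows a barrier in electronic energy above the complex of the two partners at ωB97M-V/def2-TZVP//B3LYP-D3(BJ)/def2-SVP in the gas phase that comes to 14.4 kcal/mol. At the level of the geometries, counted from the complex of the two partners the barrier in electronic energy at B3LYP-D3(BJ)/def2-SVP in the gas phase is 6.8 kcal/mol higher than counted from the separated molecules. The depth of the complex is no sharp number here: in a double-zeta basis close partners borrow each other's basis functions, and that lowers both the complex and the transition state by a few kcal/mol against the separated molecules.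

Next the level of theory, on unchanged geometries: with the saddle point and the minima on both sides kept as optimised at B3LYP-D3(BJ)/def2-SVP, the barrier in electronic energy above the separated molecules in the gas phase comes to 4.3 kcal/mol at B3LYP-D3(BJ)/def2-SVP, 8.8 kcal/mol at B3LYP-D3(BJ)/def2-TZVP, 7.5 kcal/mol at PBE0-D3(BJ)/def2-TZVP and 9.5 kcal/mol at ωB97M-V/def2-TZVP. As shifts, set against B3LYP-D3(BJ)/def2-SVP, B3LYP-D3(BJ)/def2-TZVP//B3LYP-D3(BJ)/def2-SVP raises the barrier, counted from the separated molecules, by 4.5 kcal/mol, both in electronic energy in the gas phase. Likewise, set against B3LYP-D3(BJ)/def2-SVP, PBE0-D3(BJ)/def2-TZVP//B3LYP-D3(BJ)/def2-SVP raises the barrier, counted from the separated molecules, by 3.2 kcal/mol, both in electronic energy in the gas phase.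

The surroundings come at the end. For the first medium, going from the gas phase to a conductor-like polarizable continuum model of toluene at B3LYP-D3(BJ)/def2-SVP, in electronic energy, raises the barrier, counted from the separated molecules, by 1.4 kcal/mol. For the second, going from the gas phase to a conductor-like polarizable continuum model of acetonitrile at B3LYP-D3(BJ)/def2-SVP, in electronic energy, raises the barrier, counted from the separated molecules, by 2.4 kcal/mol.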